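Start with `CCC(=O)[C@:4](C)([CH2:2][CH:8]=[CH2:5])[CH:3]=[CH2:7]`. C4 is a quaternary carbon. It carries a methyl group, the ketone carbonyl with its ethyl tail, a vinyl group through C3, and an allyl group through C2. The two alkene ends, C7 on the vinyl arm and C5 on the allyl arm, have nothing but hydrogens on them. The product is `CCC(=O)/[C:4](C)=[CH:3]\[CH2:7][CH2:5][CH:8]=[CH2:2]`.

Reading one drawing against the other gives the bond changes. C5-C7 forms and C2-C4 breaks. C4-C3 rises to a double bond, which now stands next to the carbonyl group, and C8-C2 rises to a double bond at the free end of the chain. C5-C8 drops to a single bond, and C3-C7 drops to a single bond. At the saddle point the reacting atoms form a ring of six atoms, and the calculation describes it as a chair, with the ketone carbonyl s-cis to the developing C4-C3 double bond. That saddle point and the minima on both sides were optimised at B3LYP-D3(BJ)/def2-SVP; every other level named below is a single point on those geometries.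

How high is the climb to this saddle point, and how does the number differ between levels? A convention comes before any answer: energies are given in electronic energy at B3LYP-D3(BJ)/def2-SVP in the gas phase, unless something else is named, and a barrier is counted from the reactant at its lowest located minimum.

The shifts come ahead of the barriers, beginning with the same method in another basis set: in electronic energy in the gas phase, the change from B3LYP-D3(BJ)/def2-SVP to B3LYP-D3(BJ)/def2-TZVP//B3LYP-D3(BJ)/def2-SVP moves the barrier, counted from the reactant at its lowest located minimum, by 0.5 kcal/mol, which counts as about the same. For the next level, in electronic energy in the gas phase, the change from B3LYP-D3(BJ)/def2-SVP to M06-2X/6-31G(d)//B3LYP-D3(BJ)/def2-SVP raises the barrier, counted from the reactant at its lowest located minimum, by 5.6 kcal/mol. For its partner, in electronic energy in the gas phase, the change from B3LYP-D3(BJ)/def2-SVP to M06-2X/def2-TZVP//B3LYP-D3(BJ)/def2-SVP raises the barrier, counted from the reactant at its lowest located minimum, by 6.4 kcal/mol. For the remaining one, in electronic energy in the gas phase, the change from B3LYP-D3(BJ)/def2-SVP to PBE0-D3(BJ)/def2-TZVP//B3LYP-D3(BJ)/def2-SVP raises the barrier, counted from the reactant at its lowest located minimum, by 2.6 kcal/mol.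

What are the barriers themselves, in that order of levels? In the calculation, with the saddle point and the minima on both sides kept as optimised at B3LYP-D3(BJ)/def2-SVP, the barrier in electronic energy above the reactant at its lowest located minimum in the gas phase comes to 27.5 kcal/mol at B3LYP-D3(BJ)/def2-SVP, 27.9 kcal/mol at B3LYP-D3(BJ)/def2-TZVP, 33.1 kcal/mol at M06-2X/6-31G(d), 33.9 kcal/mol at M06-2X/def2-TZVP and 30.1 kcal/mol at PBE0-D3(BJ)/def2-TZVP.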